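What separates the two paths along which `C[C@@H]1C=C(c2ccccn2)CC1=O` gives up carbon monoxide, one ending in the Z-alkene and one in the E-alkene?

The answer starts from the drawing, `C[C@@H:9]1[CH:6]=[C:5](c2ccccn2)[CH2:1][C:7]1=[O:2]`. The ring of the reactant has five atoms. C7 is the carbonyl carbon, double-bonded to O2. One of its neighbours, C9, is a stereocentre bearing a methyl group and a hydrogen. The other neighbour, C1, is a methylene group. C1 is joined to C5, which bears the pyridyl group, and C5 is double-bonded to C6, the ring carbon next to C9.

Both paths change the same bonds. C9-C7 and C1-C7 break, and C7 leaves with O2 as carbon monoxide. C9-C6 rises to a double bond, C5-C1 rises to a double bond, C7-O2 rises to a triple bond, and C6-C5 drops to a single bond. The fork lies in the arrangement at the C9-C6 double bond of the product. On the Z-alkene path, `C[C@@H:9]1[CH:6]=[C:5](c2ccccn2)[CH2:1][C:7]1=[O:2]>>C/[CH:9]=[CH:6]\[C:5](c1ccccn1)=[CH2:1].[C-:7]#[O+:2]`, the methyl group and C5 stand on the same side of that bond. On the E-alkene path, `C[C@@H:9]1[CH:6]=[C:5](c2ccccn2)[CH2:1][C:7]1=[O:2]>>C/[CH:9]=[CH:6]/[C:5](c1ccccn1)=[CH2:1].[C-:7]#[O+:2]`, they stand on opposite sides.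

The forecaster reasoned that the methyl group on C9 would rotate either outward or inward as C9-C7 lengthened. Outward rotation should give the E-alkene, and inward rotation should give the Z-alkene. The forecaster pictured the outward methyl group in open space. It reasoned that the inward methyl group would press toward the hydrogens on C1 and, mistakenly, toward the pyridyl group on C5, which points outward from the ring, away from that methyl group. The forecaster thought that both paths would be electronically identical, with the same bonds breaking and the same conjugation developing. The forecaster expected that the E-alkene path would have the lower barrier. The forecaster judged that the inward methyl group alone would set the gap, and it assumed that the transition state would still be partly ring-like. It expected that the contact would be only partly developed.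

Unless something else is named, an energy here is an electronic energy at ωB97M-V/def2-TZVP on geometries from B3LYP-D3(BJ)/def2-SVP in the gas phase, and a barrier is counted from the reactant at its lowest located minimum. The blind forecast that the E-alkene path would have the lower barrier holds: the barrier in electronic energy above the reactant at its lowest located minimum at ωB97M-V/def2-TZVP//B3LYP-D3(BJ)/def2-SVP in the gas phase on the E-alkene path, 55.0 kcal/mol, is lower than that on the Z-alkene path, 60.5 kcal/mol. Turning to the size of the difference, the blind forecast of 3.5 kcal/mol for the gap by which the E-alkene path would lie below the other, both barriers taken in electronic energy above the reactant at its lowest located minimum at ωB97M-V/def2-TZVP//B3LYP-D3(BJ)/def2-SVP in the gas phase, came out 2.0 kcal/mol too small, which counts as a hit. In the calculation, the barrier in electronic energy above the reactant at its lowest located minimum at ωB97M-V/def2-TZVP//B3LYP-D3(BJ)/def2-SVP in the gas phase of the Z-alkene path lies 5.5 kcal/mol above that of the E-alkene path. The E-alkene path is favoured over the Z-alkene path, of the paths computed.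

Now each transition state in turn. The Z-alkene path reaches its saddle point with C9-C7 at 2.16 Å and C1-C7 at 2.14 Å at the Z-alkene transition state. Bond orders are Wiberg bond orders in the IAO basis, at B3LYP-D3(BJ)/def2-SVP. On that scale, C9-C7 and C1-C7 are about equally far along at the Z-alkene transition state. On average the two breaking bonds stand at 61% of their change in bond order at the Z-alkene transition state, and the Z-alkene transition state is late.

The E-alkene path reaches its saddle point with C9-C7 at 2.21 Å and C1-C7 at 2.04 Å at the E-alkene transition state. On average the two breaking bonds stand at 59% of their change in bond order, and the E-alkene transition state is central.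

Set side by side, C9-C7 at the E-alkene transition state, 2.21 Å, is longer than that bond at the Z-alkene transition state, 2.16 Å, while C1-C7 at the E-alkene transition state, 2.04 Å, is shorter than that bond at the Z-alkene transition state, 2.14 Å. For the progress of the breaking bonds, the mean share of their change in bond order that the two breaking bonds have made at the E-alkene transition state, 59%, and that at the Z-alkene transition state, 61%, are about the same. Between the two saddle points, the synchronicity at the E-alkene transition state, 0.91, is smaller than that at the Z-alkene transition state, 0.98.

On the product side, the reaction energy in electronic energy between the separate, relaxed molecules of the two sides at ωB97M-V/def2-TZVP//B3LYP-D3(BJ)/def2-SVP in the gas phase on the Z-alkene path, 28.6 kcal/mol, is higher than that on the E-alkene path, 27.2 kcal/mol. The calculation adds that the barrier in electronic energy above the reactant at its lowest located minimum at B3LYP-D3(BJ)/def2-SVP in the gas phase on the Z-alkene path, 57.2 kcal/mol, is higher than that on the E-alkene path, 52.0 kcal/mol.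

Does the C1-C7 distance at the transition state go along with the barrier here?

In this pair the lower barrier in electronic energy above the reactant at its lowest located minimum at ωB97M-V/def2-TZVP//B3LYP-D3(BJ)/def2-SVP in the gas phase goes with the shorter C1-C7 distance at the transition state.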